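`C/[N+:1]([CH2-:6])=[CH:7]/C.COC(=O)OC[C:8]#[CH:9]`

One group separates the two reactions: the methylene carbon attached to C8 of the alkyne carries a methoxycarbonyloxy group in one member and an ethoxy group in the other. Both groups reach that methylene carbon through an oxygen atom. Beyond that oxygen, one continues to a carbonyl carbon bearing a methoxy group, and the other ends in an ethyl group. The methoxycarbonyloxy member is drawn as `C/[N+:1]([CH2-:6])=[CH:7]/C.COC(=O)OC[C:8]#[CH:9]>>COC(=O)OC[C:8]1=[CH:9][C@H:7](C)[N:1](C)[CH2:6]1`. The ethoxy member takes the alkyne `C#CCOCC` as its partner.

What does the drawing settle? The partner common to both puts a negative charge on C6 and a positive one on N1, and N1 is doubly bonded to C7. C7-C9 forms, C6-C8 forms, and a ring of five atoms closes through N1. C7-N1 drops to a single bond, and C9-C8 is drawn triple on one side and double on the other.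

Where does the change stand in all this? C8 takes on a new bond. The methylene carbon beside C8 takes on none, and the varied group hangs on that methylene carbon, outside the ring.

That leaves three open questions. Does a group placed there reach the barrier at all? Does it touch the bond on C8 differently from the bond on C9? Where does each member end?

The barrier needs an energy scale. Unless something else is named, an energy here is an electronic energy at ωB97M-V/def2-TZVP on geometries from B3LYP-D3(BJ)/def2-SVP in the gas phase and a barrier is counted from the separated molecules. Setting one member beside the other, from the methoxycarbonyloxy member to the ethoxy member the barrier in electronic energy above the separated molecules at ωB97M-V/def2-TZVP//B3LYP-D3(BJ)/def2-SVP in the gas phase goes up by 1.8 kcal/mol, from -1.9 kcal/mol to -0.1 kcal/mol.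

A barrier alone leaves the bonds unseen, and a sceptic wants to see each of them at the transition state. Bond orders are Wiberg bond orders in the IAO basis, at B3LYP-D3(BJ)/def2-SVP. The bond to ask about is C6-C8, on the carbon beside the varied group, and then C7-C9, on the other alkyne carbon. How far has each come in each member, and how evenly? The two members are about the same in the mean share of their change in bond order that the two forming bonds have made, the share of its change in bond order that C7-C9 has made, the share of its change in bond order that C6-C8 has made and the synchronicity, all at the transition state. Within the ethoxy member, the calculation sets the two against each other: C7-C9 and C6-C8 are about equally far along at the transition state of the ethoxy member. And where on the path does the saddle point stand? The transition state is early in both members.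

The end of the step remains to be checked. Once the ring has closed, the reaction energy in electronic energy between the separate, relaxed molecules of the two sides at ωB97M-V/def2-TZVP//B3LYP-D3(BJ)/def2-SVP in the gas phase for the ethoxy member, -86.4 kcal/mol, is higher than that for the methoxycarbonyloxy member, -88.0 kcal/mol.

One check is still open: how do the two barriers stand at the level that produced the geometries? In the calculation, the barrier in electronic energy above the separated molecules at B3LYP-D3(BJ)/def2-SVP in the gas phase for the ethoxy member, -2.7 kcal/mol, is higher than that for the methoxycarbonyloxy member, -4.6 kcal/mol.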